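In the step `CCOC(=O)[CH2:7][C:8](C)(C)[N+:4](=[O:3])[O-:1]>>CCOC(=O)[CH:7]=[C:8](C)C.[N:4](=[O:3])[OH:1]`, which of the bonds H7-O1, H7-C7 and C8-N4 are made, which are broken, and what is each molecule on the two sides?

The step drawn here, read from left to right, is a five-centre loss of nitrous acid from a nitroalkane.

H7-O1 is the new bond on the product side, and H7-C7 and C8-N4 are gone. The reactant `CCOC(=O)[CH2:7][C:8](C)(C)[N+:4](=[O:3])[O-:1]` is an ethyl ester whose carbonyl carbon is bonded to C7, a methylene carbon bearing H7 and one other hydrogen. C7 is bonded to C8, which carries two methyl groups and, through N4, the nitro group. In that group N4 has a formal plus charge and a double bond to O3, while O1 is singly bonded to N4 and has a formal minus charge. H7 passes from C7 to O1, and N4 leaves C8 with both its oxygens. C7-C8 rises to a double bond. One product, `CCOC(=O)[CH:7]=[C:8](C)C`, is an unsaturated ethyl ester in which C7 bears the ester group and one hydrogen, and C8 bears the two methyl groups. The other product, `[O:3]=[N:4][OH:1]`, is nitrous acid: N4 is doubly bonded to O3 and singly bonded to O1, O1 bears the former H7, and every atom is formally neutral.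

By reaction energy is meant the difference between the separate, relaxed molecules of the two sides; the energies are electronic, in the gas phase; one set of geometries, optimised at B3LYP-D3(BJ)/def2-SVP, serves both levels.

This step's reaction energy reads 20.1 kcal/mol at M06-2X/def2-TZVP and 19.7 kcal/mol at ωB97M-V/def2-TZVP; that is a shift of -0.4 kcal/mol.

Among the 94 steps counted for this class, the shift has its median at -0.6 kcal/mol; -0.9 kcal/mol to -0.1 kcal/mol holds eight of ten; not among those counted, this step lies inside that span.

As to a further step of the class, the class's rule gives that step's reaction energy at ωB97M-V/def2-TZVP as the one at M06-2X/def2-TZVP less 0.6 kcal/mol, give or take 0.5 kcal/mol, as far as that span reaches from the median; the margin tells how well the one level can stand in for the other in this class, not how accurate either is; in this class the margin exceeds half of the median shift (0.5 kcal/mol against 0.6 kcal/mol): eight of ten counted steps shift the same way, by anything from -0.9 kcal/mol to -0.1 kcal/mol, so the rule gives the direction rather than the size.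

Applied to this step, the rule turns 20.1 kcal/mol into 19.5 kcal/mol (less 0.6 kcal/mol); at ωB97M-V/def2-TZVP the calculation gives 19.7 kcal/mol; the two values lie 0.2 kcal/mol apart, inside the margin; taken over unchanged, the value at M06-2X/def2-TZVP would lie 0.4 kcal/mol from the one at ωB97M-V/def2-TZVP.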